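Notes to self, for rereading later. The step as drawn: `C=CC[N:7]=[N+:3]=[N-:9].N#C[C:4](C#N)=[CH2:6]>>C=CC[N:7]1[N:3]=[N:9][C:4](C#N)(C#N)[CH2:6]1`.

Start with the azide. N7 carries the allyl group, a three-carbon chain with its own terminal double bond, and N7 is drawn double to the central N3, which bears the formal plus charge. N9 is the terminal nitrogen, with the formal minus charge and no substituent. On the other partner, C4 carries both cyano groups and no hydrogen, while C6 is the bare methylene end, with two hydrogens. C4 and C6 are joined by the double bond.

Now the right-hand side. Two bonds form, N7-C6 and N9-C4, and C6-C4 and N7-N3 each drop to a single bond. The methylene end C6 is now bound to N7, and C4, with its two cyano groups, is bound to N9. Going round the ring, the atoms run N7, N3, N9, C4, C6. The product as drawn holds a five-membered ring, with three nitrogens and two carbons in it. The allyl group is drawn alike on both sides of the arrow, and so are the two cyano groups.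

The step drawn here, read from left to right, is a 1,3-dipolar cycloaddition of an azide to an alkene.

Conventions for these notes: what follows is electronic energy at B3LYP-D3(BJ)/def2-SVP in the gas phase, with each barrier counted from the complex of the two partners, wherever nothing else is named. Also, by bond order is meant the Wiberg bond order in the IAO basis.

Watch N7-C6 and N9-C4 along the path. 3% into the stretch of the path in which the bonds change, the electronic energy at B3LYP-D3(BJ)/def2-SVP in the gas phase stands at 4.1 kcal/mol above the complex of the two partners; N7-C6 is 2.40 Å long (bond order 0.11), N9-C4 is 2.88 Å long (0.03).

Next comes the saddle point itself. Where does the transition state lie? 42% of the stretch of the path in which the bonds change lies before the transition state. Looking at the bonds instead, judged by how far the bond changes have come at the transition state, 35% on average (under 40% early, over 60% late), the transition state is early; the per cent of the stretch says where it lies on the way, which is another measure.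

How high is that saddle point? The calculation has a barrier that comes to 12.6 kcal/mol above the complex of the two partners, in electronic energy at B3LYP-D3(BJ)/def2-SVP in the gas phase. Beside it stands a barrier that comes to 15.9 kcal/mol above the complex of the two partners, in electronic energy at ωB97M-V/def2-TZVP//B3LYP-D3(BJ)/def2-SVP in the gas phase.

Back to the two new bonds, one on each end of the old double bond. Do they change together or one after the other? Along the path N7-C6 changes before N9-C4. Which of them has come further at the transition state? N7-C6 is further along than N9-C4 at the transition state. By what point has each made half of its change? N7-C6 has made half of its change by 43% of the stretch of the path in which the bonds change, and N9-C4 has made half of its change by 67% of that stretch. The path has a single stage.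

Beyond the saddle point, look again at N7-C6 and N9-C4. 97% into the stretch of the path in which the bonds change, the electronic energy at B3LYP-D3(BJ)/def2-SVP in the gas phase stands at 9.3 kcal/mol below the complex of the two partners; N7-C6 is 1.48 Å long (bond order 0.94), N9-C4 is 1.70 Å long (0.80). The point at 97% of that stretch is not the path's end: its energy stands 3.8 kcal/mol above the minimum at the product end of the path. The step has a reaction energy of -13.1 kcal/mol between the minima at the two ends of the path, in electronic energy at B3LYP-D3(BJ)/def2-SVP in the gas phase.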